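Bonds to be made and broken, by atom label, starting from this reaction: `C[N+:9]([C-:4](c1ccccc1F)[CH:8]=[CH2:2])=[CH2:6]>>C[N:9]1[C:4](c2ccccc2F)=[CH:8][CH2:2][CH2:6]1`. As drawn, from left to right, this step is a 1,5-electrocyclisation of a C-vinyl azomethine ylide. C6-C2 is the one new bond to make, and it joins the two methylene ends of the reactant. Nothing on the drawing breaks outright. N9-C6 drops to a single bond, C8-C2 drops to a single bond, and C4-C8 rises to a double bond. The reactant is an open chain with formal charges on two neighbouring atoms: plus on N9, minus on C4. N9 carries a methyl group, a double bond to C6 and a single bond to C4. C4 bears an aryl group, a phenyl ring with fluorine ortho to the point of attachment, and it is also bonded to C8, a carbon with one hydrogen that links it to C2. The product is neutral, a five-membered ring made of N9, C4, C8, C2 and C6, with the aryl group on C4, the ring carbon next to N9. With its ring double bond on that same carbon, the product is an enamine. Every barrier is taken from the reactant at its lowest located minimum; the barriers told here are electronic energies, all at B3LYP-D3(BJ)/def2-SVP; the structures are the gas-phase ones throughout, and a solvent model is laid on them in single-point calculations. From a conductor-like polarizable continuum model of acetonitrile to the SMD (solvation model based on density) continuum model of acetonitrile this step's barrier goes from 11.8 kcal/mol to 11.3 kcal/mol; the shift with the change of model is -0.5 kcal/mol. Across the 169 steps counted in this class, eight of ten shifts lie from -0.6 kcal/mol to -0.3 kcal/mol, around a median of -0.5 kcal/mol; this step is one of the counted; it lies within that span. For a further step that belongs to this class, take 0.5 kcal/mol off its barrier in the conductor-like model of acetonitrile to estimate the one in the SMD model of acetonitrile, the margin being 0.2 kcal/mol, the span's greatest distance from the median; the margin tells how well the one model's barrier can stand in for the other's, nothing on either model's accuracy. For the step at hand, 11.8 kcal/mol less 0.5 kcal/mol gives 11.3 kcal/mol, the very value computed in the SMD model of acetonitrile, to the tenth; without the 0.5 kcal/mol of the rule the gap is 0.5 kcal/mol.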